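Take the drawing in front of you: `C[Si](C)(C)[C:9]1=[CH:4][C:8](C)(C)[S:1][CH:7]=[CH:5]1>>C[Si](C)(C)/[C:9]([CH:4]=[C:8](C)C)=[CH:5]/[CH:7]=[S:1]`. What sits on the reacting atoms? C8, the ring carbon bound to sulfur, carries two methyl groups, and C9 carries a trimethylsilyl group, while C4, C5 and C7 carry one hydrogen each. The step drawn here, read from left to right, is a six-electron ring opening of a 2H-thiopyran, in which the bond from sulfur to the saturated ring carbon breaks, to an open-chain thiocarbonyl compound with a cis middle double bond. What do you have on the left? A ring of six atoms, sulfur among them. And on the right? An open chain with sulfur at one end and the carbon bearing the two methyl groups at the other, the trimethylsilyl group standing on a carbon inside the chain. Which bond is gone on the product side? S1-C8 breaks, and the ring is open. Which pairs of atoms are newly joined? None of them. Now look at the bonds between atoms that stay joined. S1-C7 rises to a double bond, and this is the thiocarbonyl group of the product. C8-C4 rises to a double bond, which puts the two methyl groups on an alkene carbon at the chain end. C9-C5 rises to a double bond, the middle one of the chain. C4-C9 drops to a single bond. C5-C7 drops to a single bond. In this class one molecule becomes another; a single level serves throughout, B3LYP-D3(BJ)/def2-SVP in the gas phase, for geometries and harmonic frequencies too; the two reaction energies told here are taken between the reactant and the product, each at its lowest located minimum, as the product side's energy less the reactant side's. In electronic energy the reaction energy is 14.2 kcal/mol, with zero-point energy 13.2 kcal/mol: this step's correction comes to -1.0 kcal/mol. Zero-point energy is what vibrations hold even at absolute zero; as many molecules leave as entered, and what changes is how stiff the vibrations are. Taking every class together, over 14,077 computed steps in which one molecule becomes another, none larger than 26 non-hydrogen atoms, the corrections centre on a median of 0.0 kcal/mol, with four in five between -0.9 kcal/mol and +1.8 kcal/mol; for any such step of a class not counted here the electronic reaction energy stands as the estimate; margin 1.8 kcal/mol. In this class by itself 290 steps are counted: a median correction of -1.0 kcal/mol, with four in five from -1.2 kcal/mol to -0.8 kcal/mol; the step told here stands inside that range. Knowing the class sharpens the estimate: take 1.0 kcal/mol off the electronic reaction energy of a further step to reach the one with zero-point energy, margin 0.2 kcal/mol, as far as that range reaches from the median; it is the correction's spread that the margin measures: how accurate the reaction energy is at this level is another matter. On this step the coarser rule adds nothing: 14.2 kcal/mol against 13.2 kcal/mol computed, 1.0 kcal/mol apart, inside the coarser rule's margin of 1.8 kcal/mol. The class's rule on this step: 14.2 kcal/mol less 1.0 kcal/mol gives 13.2 kcal/mol, which is the computed value to the tenth; the nearer estimate is the class's.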